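The forecaster reasoned first that neither of the two molecules was strongly activated. The step in full is `N#CC[N:4]=[N+:3]=[N-:1].CC(=O)OCC[C:9]#[CH:6]>>CC(=O)OCC[c:9]1[n:1][n:3][n:4](CC#N)[cH:6]1`. The step drawn here, read from left to right, is a 1,3-dipolar cycloaddition of an azide to an alkyne. Partner A is `N#CC[N:4]=[N+:3]=[N-:1]`, which bears N1, N3 and N4, and partner B is `[CH:6]#[C:9]CCOC(C)=O`, which bears C6 and C9. In partner A, N3 stands in the middle of the nitrogen chain, N1 stands at its free end, and N4 bears a methylene group that carries the cyano group. In partner B, a triple bond joins C6 and C9. C6 bears a hydrogen atom, and C9 bears a two-carbon chain that ends at the oxygen of the ester group. Two bonds form, N4-C6 and N1-C9. The product contains a five-membered ring of three nitrogen atoms and two carbon atoms.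

The ester group was thought to be too remote to matter, and the forecaster expected the chain to act as a plain alkyl group. The forecaster argued that the cyano group should pull electron density through the methylene group. That pull was expected to lower the accepting orbital of the azide somewhat and to shave a little off the barrier. The main cost was expected to lie elsewhere, in bending two linear units toward the geometry of the ring. The forecaster concluded that this bending should set the height of the barrier. For the two forming bonds, the forecaster expected a clear difference. N1 was mistaken for the more nucleophilic end, which in an azide is the substituted nitrogen, here N4, and C9 was thought to be the better electrophilic site. The forecaster inferred that N1-C9 should be the shorter forming bond, with N4-C6 lagging behind it. The forecaster pictured a ring still far from formed and reactants already bent. It concluded that the transition state would be central.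

In the calculation, the path runs in one stage. Energies are given in enthalpy at B3LYP-D3(BJ)/def2-TZVP//B3LYP-D3(BJ)/def2-SVP in the gas phase and a barrier is counted from the separated molecules, unless something else is named. The electronic profile has a barrier that comes to 10.3 kcal/mol above the separated molecules, in electronic energy at B3LYP-D3(BJ)/def2-SVP in the gas phase. The enthalpy profile has a barrier that comes to 16.3 kcal/mol above the separated molecules, in enthalpy at B3LYP-D3(BJ)/def2-TZVP//B3LYP-D3(BJ)/def2-SVP in the gas phase. The blind forecast of 24.5 kcal/mol for the barrier in enthalpy above the separated molecules at B3LYP-D3(BJ)/def2-TZVP//B3LYP-D3(BJ)/def2-SVP in the gas phase lies 8.2 kcal/mol over the calculated value. The whole step comes with a reaction energy that comes to -63.5 kcal/mol between the separate, relaxed molecules of the two sides, in enthalpy at B3LYP-D3(BJ)/def2-TZVP//B3LYP-D3(BJ)/def2-SVP in the gas phase. For the two partners at the top of the climb, the electronic distortion energy of partner A at B3LYP-D3(BJ)/def2-SVP in the gas phase, 23.0 kcal/mol, is larger than that of partner B, 11.3 kcal/mol. Against these costs stands an electronic interaction energy of -23.9 kcal/mol between the two distorted partners at the transition state at B3LYP-D3(BJ)/def2-SVP in the gas phase.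

The geometry comes next. The optimised structure has an N4-C6 distance of 2.15 Å at the transition state. The forecast of 2.30 Å for N4-C6 is 0.15 Å longer than the calculated value and counts as a hit. The second forming bond shows an N1-C9 distance of 2.16 Å. The forecast of 2.18 Å for N1-C9 is 0.02 Å longer than the calculated value and counts as a hit. For scale, the finished ring has an N4-C6 distance of 1.36 Å at the product end of the path and an N1-C9 distance of 1.37 Å.

The charges are IAO charges and the bond orders are of Wiberg's kind, in the IAO basis, at B3LYP-D3(BJ)/def2-SVP. Between the two forming bonds, the bond order of N4-C6 at the transition state, 0.31, and that of N1-C9, 0.31, are about the same. The two bonds are more alike, in length and in bond order, than the forecaster expected. Within the two partners, the structure has an N3-N1 bond order of 2.15 at the transition state and a C6-C9 bond order of 2.51. Counted from one end of the path to the other, N4-C6 stands at 25% of its change in bond order, and N1-C9 stands at 23% of its change in bond order. The two forming bonds have made 24% of their change in bond order on average. The blind forecast that the transition state would be central does not hold: the transition state is early.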